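`[CH2:9]=[O+:5][O-:7].O=[N+]([O-])/[CH:3]=[CH:8]/C1CC1`

The forecaster thought first of the three-atom partner as a very reactive species. It reasoned that the terminal oxygen carries negative charge and that the carbon end is electrophilic. To the forecaster, a share of open-shell character should let this species add to almost any alkene at small cost. The forecaster judged the alkene to be polarised by its nitro group, and it reasoned that the pairing of ends asked about here is not the ideal one. That pairing should put the barrier somewhat above the best case, and the reactivity of the three-atom partner should still keep the number small and positive. The forecaster pictured the cyclopropyl group steadying whatever character builds at C8, and it thought that the nitro group would take up what is left on C3. From this it expected the carbon-carbon contact to be the tighter of the two at the saddle point, with the oxygen-carbon contact expected to be more stretched. The forecaster reasoned that a reactive partner and a strong release of energy should place the transition state early, with both new contacts expected to be still stretched.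

Now we go to the board and draw what we have. To fix the names, partner A is `[CH2:9]=[O+:5][O-:7]`, which bears O5, O7 and C9, and partner B is `O=[N+]([O-])/[CH:3]=[CH:8]/C1CC1`, which bears C3 and C8. The whole change is `[CH2:9]=[O+:5][O-:7].O=[N+]([O-])/[CH:3]=[CH:8]/C1CC1>>O=[N+]([O-])[C@@H:3]1[O:7][O:5][CH2:9][C@H:8]1C1CC1`. Reading the drawing, C9-C8 forms and O7-C3 forms, so a five-membered ring with two neighbouring oxygens closes. C9-O5 drops to a single bond, and C8-C3 drops to a single bond. The nitro group stays on C3 and the cyclopropyl ring stays on C8. The approach we look at is the exo one, and the path has a single stage.

We begin with geometry. How far apart are the ends at the saddle point? For the two carbons, the optimised structure has a C9-C8 distance of 2.32 Å at the transition state. The forecast of 2.15 Å for C9-C8 was 0.17 Å too short. On the other side of the ring we find an O7-C3 distance of 2.29 Å. For that contact, the forecast of 2.35 Å for O7-C3 was 0.06 Å too long, which counts as a hit. For scale, the finished ring shows a C9-C8 distance of 1.53 Å at the product end of the path and an O7-C3 distance of 1.37 Å.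

Next we ask how much bonding there is at those distances. A word on definitions: bond orders are Wiberg bond orders in the IAO basis and charges are IAO charges, at B3LYP-D3(BJ)/def2-SVP. The new contacts appear as C9-C8 with a bond order of 0.26 at the transition state and O7-C3 with a bond order of 0.21. The two bonds that were drawn double stand as C9-O5 with a bond order of 1.40 and C8-C3 with a bond order of 1.57. Expressed as progress, the two forming bonds have made 20% of their change in bond order on average. Where on the path does that put the saddle point? The blind forecast that the transition state would be early holds: this is an early transition state.

We also look at whether electrons move between the two molecules. The frontier orbitals offer a gap of 4.4 eV from the HOMO of partner A to the LUMO of partner B at B3LYP-D3(BJ)/def2-SVP and a gap of 5.1 eV from the HOMO of partner B to the LUMO of partner A at B3LYP-D3(BJ)/def2-SVP. At the saddle point we read a net charge of -0.02 e on partner A at the transition state and a net charge of 0.02 e on partner B at the transition state.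

Only now do we turn to energies, and we set the convention once: the level is ωB97M-V/def2-TZVP//B3LYP-D3(BJ)/def2-SVP in the gas phase and the energies are given in enthalpy, unless something else is named; a barrier is counted from the separated molecules. Ring closure comes with a -65.4 kcal/mol reaction energy in enthalpy between the separate, relaxed molecules of the two sides at ωB97M-V/def2-TZVP//B3LYP-D3(BJ)/def2-SVP in the gas phase. How much does the choice of functional matter for the climb? One end of the set is a 0.8 kcal/mol barrier in enthalpy above the separated molecules at B3LYP/6-31G(d)//B3LYP-D3(BJ)/def2-SVP in the gas phase. The other end is a -6.2 kcal/mol barrier in enthalpy above the separated molecules at B3LYP-D3(BJ)/def2-SVP in the gas phase. The value we keep on the board is a -2.2 kcal/mol barrier in enthalpy above the separated molecules at ωB97M-V/def2-TZVP//B3LYP-D3(BJ)/def2-SVP in the gas phase. Set against that number, the blind forecast of 9.0 kcal/mol for the barrier in enthalpy above the separated molecules at ωB97M-V/def2-TZVP//B3LYP-D3(BJ)/def2-SVP in the gas phase was 11.2 kcal/mol too high.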